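Question: which bonds have to be made and broken in the step `N#CC[N:1]=[N+:7]=[N-:4].N#C[C:9]#[CH:6]>>N#CC[n:1]1[n:7][n:4][cH:6][c:9]1C#N`, and what barrier does the calculation find for it? The step drawn here, read from left to right, is a 1,3-dipolar cycloaddition of an azide to an alkyne. The bonds to be made are N1-C9 and N4-C6, and as drawn no bond breaks. The azide is a chain of three nitrogen atoms, N1, N7 and N4. N1 is the inner end of that chain: it carries a methylene group, and the methylene group carries a cyano group. N7 is the central atom and has a formal positive charge. N4 is the free end and has a formal negative charge. N1 and N7 are joined by a double bond as drawn, and N7 and N4 are joined by a double bond too. The other molecule is an alkyne, with C9 and C6 joined by a triple bond. C9 bears a cyano group and C6 bears a hydrogen atom, so the two ends of the alkyne differ. In the step as drawn, N1, the nitrogen with the methylene group, bonds to C9, the carbon with the cyano group. N4, the free end of the azide, bonds to C6, the carbon with the hydrogen atom. The product has a new ring of five atoms in the order N1, N7, N4, C6, C9. N1 keeps its methylene group and now bears C9 as well, C9 keeps its cyano group, and C6 keeps its hydrogen atom and now bears N4. On geometries from B3LYP-D3(BJ)/def2-SVP throughout: electronic energies in the gas phase, with barriers from the separated molecules. From B3LYP/def2-SVP to B3LYP-D3(BJ)/def2-SVP this step's barrier goes from 17.5 kcal/mol to 11.8 kcal/mol: by -5.7 kcal/mol. Among the 131 steps of its class computed alike the median move is -6.6 kcal/mol; between -8.0 kcal/mol and -5.2 kcal/mol lie eight of ten: this step lies inside that span. A next step of this class computed alike: its barrier at B3LYP/def2-SVP plus the class's median, give or take 1.4 kcal/mol, is what to expect at B3LYP-D3(BJ)/def2-SVP: it held in eight of ten or more of these steps. For this step the sum is 10.9 kcal/mol and the barrier at B3LYP-D3(BJ)/def2-SVP 11.8 kcal/mol: 0.9 kcal/mol apart, within the allowance; with nothing added the two barriers lie 5.7 kcal/mol apart; this step is one of the 131 steps counted.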